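The question is how high the barrier of the step `C[N@H+:7](C1CCC1)[BH3-:8].[CH2:6]=[O:1]>>C[N:7](C1CCC1)[BH2:8].[CH3:6][OH:1]` lies and what its transition state looks like.

All the forecaster could see were the structures and the bonds that change; every number of the calculation stayed hidden from it. As drawn, from left to right, this step is a transfer of two hydrogens from an amine borane to a carbonyl group. Partner A is `[BH3-:8][N@H+:7](C)C1CCC1`, which bears H8, H7, N7 and B8, and partner B is `[CH2:6]=[O:1]`, which bears O1 and C6. In partner A, B8 carries H8 and N7 carries H7, and N7 also bears a methyl group and a cyclobutyl group. In partner B, C6 is double-bonded to O1. H8-C6 and H7-O1 form, H7-N7 and B8-H8 break, and C6-O1 drops to a single bond.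

The forecaster reasoned that the methyl and cyclobutyl groups would push electron density through N7 onto B8 and make H8 easier to deliver. It reasoned that hydride delivery to C6 would be the harder part and would set the barrier. The forecaster judged that the alkyl groups would lower that barrier against the parent system, and that formaldehyde would be a highly reactive carbonyl acceptor. From these points the forecaster inferred a figure for the barrier above the complex of the partners.

For the proton, the forecaster reasoned that O1 would become strongly basic only once C6 had accepted charge. It pictured the proton as having moved little at the saddle point. From this the forecaster inferred a length for H7-N7 and a length for H7-O1 at the saddle point. The forecaster expected an early transition state because the conversion of a carbonyl group into an alcohol should release much energy.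

Now to the calculation. It locates a saddle point with a single imaginary frequency of 575i cm-1, and the path has a single stage. From here on, energies are given in electronic energy at ωB97M-V/def2-TZVP//B3LYP-D3(BJ)/def2-SVP in the gas phase and a barrier is counted from the complex of the two partners, unless something else is named. For the height of that saddle point, the barrier in electronic energy above the complex of the two partners in the gas phase, always with the saddle point and the minima on both sides as optimised at B3LYP-D3(BJ)/def2-SVP, comes to 8.0 kcal/mol at B3LYP-D3(BJ)/def2-SVP, 5.8 kcal/mol at PBE0-D3(BJ)/def2-TZVP, 11.1 kcal/mol at ωB97X-D/6-311+G(d,p), 11.4 kcal/mol at ωB97X-D/def2-TZVP and 12.4 kcal/mol at ωB97M-V/def2-TZVP. The blind forecast of 17.0 kcal/mol for the barrier in electronic energy above the complex of the two partners at ωB97M-V/def2-TZVP//B3LYP-D3(BJ)/def2-SVP in the gas phase was 4.6 kcal/mol too high. The whole step comes out with a reaction energy that comes to -19.4 kcal/mol between the minima at the two ends of the path, in electronic energy at ωB97M-V/def2-TZVP//B3LYP-D3(BJ)/def2-SVP in the gas phase.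

The height can be taken apart into what the two partners pay and what they receive. On the payment side, the electronic distortion energy of partner B at B3LYP-D3(BJ)/def2-SVP in the gas phase, 13.0 kcal/mol, is smaller than that of partner A, 18.8 kcal/mol. Opposite this stands an electronic interaction energy of -35.8 kcal/mol between the two distorted partners at the transition state at B3LYP-D3(BJ)/def2-SVP in the gas phase. The frontier orbitals of the separate partners give a further view of the pairing: the gap from the HOMO of partner A to the LUMO of partner B at B3LYP-D3(BJ)/def2-SVP, 6.0 eV, is smaller than the gap from the HOMO of partner B to the LUMO of partner A at B3LYP-D3(BJ)/def2-SVP, 8.2 eV.

The geometry comes next, beginning with the proton's old bond. The path starts from H7-N7 at 1.03 Å at the reactant end of the path, and the saddle point has H7-N7 at 1.13 Å at the transition state. The forecast of 1.08 Å for H7-N7 was 0.05 Å too short, which counts as a hit. On the oxygen side, the path ends with H7-O1 at 0.97 Å at the product end of the path, and the saddle point has H7-O1 at 1.39 Å at the transition state. The forecast of 1.65 Å for H7-O1 was 0.26 Å too long. Around H8, the saddle point has B8-H8 at 1.39 Å and H8-C6 at 1.37 Å.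

What remains is the look of the transition state, and for that the electronic structure is needed. By bond order is meant the Wiberg bond order in the IAO basis, by charge the IAO charge, at B3LYP-D3(BJ)/def2-SVP. Across the two new contacts, the bond order of H8-C6 at the transition state, 0.45, is larger than that of H7-O1, 0.27. Across the two old bonds, the bond order of H7-N7 at the transition state, 0.61, is larger than that of B8-H8, 0.49. The heavy-atom framework of the saddle point has C6-O1 with a bond order of 1.39 at the transition state and B8-N7 with a bond order of 0.90. Between the molecules, partner A has given up 0.30 e of charge at the transition state and partner B has taken up 0.30 e of charge at the transition state.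

How far each hydrogen has travelled comes from the progress of its two bonds. For H8, H8-C6 stands at 47% of its change in bond order at the transition state and B8-H8 stands at 50% of its change in bond order. For H7, H7-O1 stands at 27% of its change in bond order and H7-N7 stands at 27% of its change in bond order. The structure as a whole has a synchronicity of 0.81 at the transition state, and the four forming and breaking bonds have made 38% of their change in bond order on average at the transition state. The blind forecast that the transition state would be early holds: the transition state is early.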